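When you quote the barrier of `COC(=O)[C:3]1=[CH:8][C@@H:6]2[C@H](C)[C@@H]([N+](=O)[O-])[C@H:9]1[O:5][C:2]2=O>>COC(=O)[C:3]1=[CH:9][C@H]([N+](=O)[O-])[C@@H](C)[CH:6]=[CH:8]1.O=[C:2]=[O:5]`, which number do you mean, and is there only one?

Start with the bonds: C6-C2 breaks and C9-O5 breaks, and no new bond forms between atoms that were apart. Now look at what those two bonds hold. The reactant has a six-membered carbon ring, with the ester group on C3, a double bond between C3 and C8, and the methyl and nitro groups on the two carbons that lie between C6 and C9. C6 and C9 are bridged by C2, which carries a carbonyl oxygen, and by O5. When both bonds are gone, that bridge leaves as a separate molecule, in which O5-C2 rises to a double bond. In the ring, C6-C8 rises to a double bond, C3-C9 rises to a double bond, and C8-C3 drops to a single bond.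

As drawn, from left to right, this step is a retro-Diels-Alder loss of carbon dioxide from the bicyclic adduct of a 2-pyrone and an alkene.

What is open, then? How high does the saddle point stand above the reactant? Does that height depend on the method, with the structures held the same? And where does the step end?

What follows is electronic energy at ωB97M-V/def2-TZVP on geometries from B3LYP-D3(BJ)/def2-SVP in the gas phase wherever nothing else is named, with each barrier counted from the reactant at its lowest located minimum. The saddle point of this step has a barrier in electronic energy above the reactant at its lowest located minimum at ωB97M-V/def2-TZVP//B3LYP-D3(BJ)/def2-SVP in the gas phase that comes to 38.8 kcal/mol.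

That is one correct answer, and the same saddle point has others. Hold the structures still and change the method. Keeping the structures of the saddle point and of the minima on both sides as B3LYP-D3(BJ)/def2-SVP gave them, the barrier in electronic energy above the reactant at its lowest located minimum in the gas phase is 32.1 kcal/mol at B3LYP-D3(BJ)/def2-SVP, 30.0 kcal/mol at B3LYP-D3(BJ)/def2-TZVP, 35.9 kcal/mol at PBE0-D3(BJ)/def2-TZVP and 38.8 kcal/mol at ωB97M-V/def2-TZVP.

Now measure two of these against the level of the geometries. Going from B3LYP-D3(BJ)/def2-SVP to B3LYP-D3(BJ)/def2-TZVP//B3LYP-D3(BJ)/def2-SVP, in electronic energy in the gas phase, lowers the barrier, counted from the reactant at its lowest located minimum, by 2.1 kcal/mol. Next, going from B3LYP-D3(BJ)/def2-SVP to PBE0-D3(BJ)/def2-TZVP//B3LYP-D3(BJ)/def2-SVP, in electronic energy in the gas phase, raises the barrier, counted from the reactant at its lowest located minimum, by 3.8 kcal/mol.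

Finally, we come to where the step leads. The path has a reaction energy of -9.9 kcal/mol in electronic energy between the minima at the two ends of the path at B3LYP-D3(BJ)/def2-SVP in the gas phase. The step has a reaction energy of -6.9 kcal/mol in electronic energy between the minima at the two ends of the path at ωB97M-V/def2-TZVP//B3LYP-D3(BJ)/def2-SVP in the gas phase.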